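I start with the drawings. The diene is `N#C[C:1]1=[CH:8][CH:2]=[CH:9]C1`, a five-membered ring with a cyano group on C1. Its two ends are C1 and C9, and a methylene joins them on the far side of the ring. The partner is an aldehyde: `[O:6]=[CH:3]C(F)(F)F` in one member, `C[CH:3]=[O:6]` in the other. Its carbonyl is C3 and O6.

Two bonds must form: C1-C3 and C9-O6. C1-C8 and C2-C9 drop to a single bond, C8-C2 rises to a double bond, and C3-O6 drops to a single bond. At the transition state the reacting atoms form a ring of six atoms, endo in both members. The one change is the group on C3, trifluoromethyl or methyl. That group sits directly on an atom that takes a new bond.

What would a forecaster make of this? The forecaster reasoned that a carbonyl would be a poor partner unless made strongly electron-deficient. It argued that the cyano group would make the diene a reluctant donor. The forecaster thought that the outcome would hang on how electrophilic the carbonyl carbon would be. A methyl group should give electron density to the carbonyl and leave C3 less electrophilic. A trifluoromethyl group should pull electron density away from C3 and lower the empty orbital that the diene must attack. The forecaster concluded that the trifluoromethyl member would have the lower barrier, and it judged how wide the gap would be.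

Energies are given in electronic energy at ωB97M-V/def2-TZVP//B3LYP-D3(BJ)/def2-SVP in the gas phase, unless something else is named, and a barrier is counted from the separated molecules. On the two barriers, the blind forecast that the trifluoromethyl member would have the lower barrier holds: the barrier in electronic energy above the separated molecules at ωB97M-V/def2-TZVP//B3LYP-D3(BJ)/def2-SVP in the gas phase for the methyl member, 21.5 kcal/mol, is higher than that for the trifluoromethyl member, 14.7 kcal/mol. The blind forecast of 6.0 kcal/mol for the gap by which the trifluoromethyl member would lie below the other, both barriers taken in electronic energy above the separated molecules at ωB97M-V/def2-TZVP//B3LYP-D3(BJ)/def2-SVP in the gas phase, came out 0.8 kcal/mol too small, which counts as a hit. I fix the effect of the swap: the barrier in electronic energy above the separated molecules at ωB97M-V/def2-TZVP//B3LYP-D3(BJ)/def2-SVP in the gas phase of the trifluoromethyl member lies 6.8 kcal/mol below that of the methyl member.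

Now I open up the two transition states. The group sits on C3. I begin with the bond at that atom, C1-C3. C1-C3 at the transition state of the methyl member, 2.08 Å, is longer than that bond at the transition state of the trifluoromethyl member, 2.00 Å. I want its progress as well, and for that I need a measure: bond orders are Wiberg bond orders in the IAO basis, at B3LYP-D3(BJ)/def2-SVP. The share of its change in bond order that C1-C3 has made at the transition state of the methyl member, 49%, and that at the transition state of the trifluoromethyl member, 51%, are about the same.

I move to the other new bond, the one at the far end of the ring of six. C9-O6 at the transition state of the trifluoromethyl member, 2.02 Å, is longer than that bond at the transition state of the methyl member, 1.90 Å. I check its progress too. The share of its change in bond order that C9-O6 has made at the transition state of the methyl member, 49%, is larger than that at the transition state of the trifluoromethyl member, 40%.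

I now hold the two bonds of one member against each other. At the transition state of the methyl member, C1-C3 and C9-O6 are about equally far along. Where along the path do the saddle points stand? The transition state is central in both members.

Where does the step end? The reaction energy in electronic energy between the separate, relaxed molecules of the two sides at ωB97M-V/def2-TZVP//B3LYP-D3(BJ)/def2-SVP in the gas phase for the trifluoromethyl member, -14.1 kcal/mol, is lower than that for the methyl member, -8.5 kcal/mol.

Does the C9-O6 distance at the transition state go along with the barrier here?

In this pair the lower barrier in electronic energy above the separated molecules at ωB97M-V/def2-TZVP//B3LYP-D3(BJ)/def2-SVP in the gas phase goes with the longer C9-O6 distance at the transition state.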